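Which bonds have to be made and broken in `c1coc([C:4]2=[CH:3][CH:2]=[CH:5][C@H:8]2[SiH3:9])n1>>c1coc([C@@:4]2([SiH3:9])[CH:8]=[CH:5][CH:2]=[CH:3]2)n1`? Si9-C4 forms and Si9-C8 breaks: one new bond and one lost bond, both at the same silicon. Now read the left side with me. You have a five-membered carbon ring, and you walk around it as C8, C4, C3, C2, C5 and back to C8. C8 is the one saturated ring carbon, and it carries the silyl group and one hydrogen. C4, its neighbour, carries the oxazole ring, joined through the carbon between that ring's oxygen and nitrogen. Two double bonds stand in the carbon ring as drawn, C4-C3 and C2-C5, with the single bond C3-C2 between them.

Now the right side. The silyl group stands on C4, beside the oxazole ring, so C4 is now the saturated ring carbon, with four single bonds and no hydrogen. What has happened at C8? C8-C5 rises to a double bond. And the old double bonds? C2-C5 drops to a single bond, C4-C3 drops to a single bond, and C3-C2 rises to a double bond. Count again and you find two double bonds in the ring on the right as well, now C8-C5 and C3-C2. Does any hydrogen change its carbon? No: C8, C5, C2 and C3 each carry one hydrogen on both sides, and the three hydrogens on silicon stay there. Six bonds therefore change in the same step, and the silicon passes from one ring carbon to its neighbour.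

How high is the saddle point of that passage? Energies are electronic, at B3LYP-D3(BJ)/def2-SVP; the barrier is counted from the minimum at the reactant end of the path; each number in a solvent rests on single points at the gas-phase geometries and is set against the gas phase; 0.5 kcal/mol or less counts as about the same. For this shift of the silyl group, the calculation finds a barrier of 18.0 kcal/mol in the gas phase. None of the bonds of the oxazole ring is among those that change. In the conductor-like model acetonitrile raises the barrier by 0.3 kcal/mol and toluene raises it by 0.1 kcal/mol: both count as about the same as in the gas phase. In SMD acetonitrile raises the barrier by 0.5 kcal/mol and toluene raises it by 0.4 kcal/mol: both count as about the same as in the gas phase. The conductor-like model and SMD lie within 0.5 kcal/mol of each other in the barrier, for each solvent. By charge is meant the IAO charge. The labelled atoms are, as drawn, the ring carbons C2, C3, C4, C5 and C8 and the silicon Si9, and at them Si9-C4 forms, Si9-C8 breaks, C8-C5 rises to a double bond, C3-C2 rises to a double bond, C4-C3 drops to a single bond and C2-C5 drops to a single bond. At the transition state the labelled atoms bear 0.11 e more charge, signs aside, than at the reactant end of the path. Of every 100 steps computed alike whose labelled atoms bear over 0.10 e more charge, signs aside, at the transition state, acetonitrile in the conductor-like model lowers the barrier in 64, leaves it about the same in 20 and raises it in 16: this step is one of the 20 with about the same barrier; in SMD acetonitrile leaves this step's barrier about the same.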